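`C[C:4](=[O:9])[C@@H:5](c1ccncc1)[SiH3:8]>>C/[C:4]([O:9][SiH3:8])=[CH:5]\c1ccncc1`

`CC(C)(C)[C@@H:5]([C:4](C)=[O:9])[SiH3:8]>>CC(C)(C)/[CH:5]=[C:4](\C)[O:9][SiH3:8]`

The two reactions drawn here belong to one class: read from left to right, each is a 1,3-shift of a silyl group from carbon to oxygen.

In the 4-pyridyl member and the tert-butyl member alike, the reacting frame is the same: a methyl ketone with its carbonyl carbon C4 double-bonded to O9 and singly bonded to C5, where C5 also bears one hydrogen and a silyl group whose silicon is Si8. In both reactions Si8-O9 forms and Si8-C5 breaks, and the silyl group passes from C5 to the carbonyl oxygen. In the same step, as drawn, C5-C4 rises to a double bond and C4-O9 drops to a single bond. The one group that differs stands directly on C5, an atom that gives up its bond to silicon. The 4-pyridyl member has there a pyridine ring of six atoms, one of them nitrogen, attached through the ring carbon opposite that nitrogen. The tert-butyl member has there a quaternary carbon bearing three methyl groups. Neither group holds any bond that forms or breaks. Each product is a silyl enol ether: O9, now bonded to Si8, stands on C4 beside the methyl group, and C5 carries its hydrogen and the varied group at the other end of the carbon-carbon double bond.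

The kind of energy and the medium stay the same throughout: electronic energy, in the gas phase; one set of geometries, from B3LYP-D3(BJ)/def2-SVP, serves both levels; either member's barrier starts from the reactant at its lowest located minimum; two barriers that lie 1.0 kcal/mol or less apart count as too close to call.

The 4-pyridyl member comes to a barrier of 26.4 kcal/mol at B3LYP-D3(BJ)/def2-SVP, the tert-butyl member to one of 29.4 kcal/mol; the gap is 3.0 kcal/mol, and the lower barrier is the 4-pyridyl member's.

At ωB97M-V/def2-TZVP the barrier is 23.7 kcal/mol for the 4-pyridyl member and 25.3 kcal/mol for the tert-butyl member: the 4-pyridyl member has the lower barrier, by 1.6 kcal/mol.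

Going from B3LYP-D3(BJ)/def2-SVP to ωB97M-V/def2-TZVP, the barrier of the 4-pyridyl member moves by -2.7 kcal/mol, that of the tert-butyl member by -4.1 kcal/mol; with its sign, as the tert-butyl member's barrier less the 4-pyridyl member's, the gap reads +3.0 kcal/mol and then +1.6 kcal/mol: a move of 1.4 kcal/mol.

With 196 pairs of 185 reactions of this class counted, a barrier's move has a median size of 3.4 kcal/mol, a gap's move one of 0.4 kcal/mol, and eight of ten gaps move by no more than 0.8 kcal/mol; of the 127 pairs whose gap is called at B3LYP-D3(BJ)/def2-SVP, the order at ωB97M-V/def2-TZVP is the same in 117, the reverse in none and too close to call in 10; this pair is one of those counted.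

As for a further pair of this class, what the gap is at B3LYP-D3(BJ)/def2-SVP serves as the estimate at ωB97M-V/def2-TZVP, and eight of ten stay within 0.8 kcal/mol of that; a barrier by itself moves by 3.4 kcal/mol in the median, at least twice as far as a gap (0.4 kcal/mol); what is counted is what the change of level does to a pair's gap, not the error of either level.

The gap of this pair moves by 1.4 kcal/mol, which lies beyond the 0.8 kcal/mol that covers eight cases of ten; the 4-pyridyl member has the lower barrier at B3LYP-D3(BJ)/def2-SVP and at ωB97M-V/def2-TZVP alike: the order holds.

How often such an estimate holds was counted on some computed cases of the class; for further cases it may hold less often.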